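`C1CC1[N+:9](=[CH2:2])[O-:7].FC(F)(F)C[C:1]#[CH:8]>>FC(F)(F)C[C:1]1=[CH:8][CH2:2][N:9](C2CC2)[O:7]1`

`COC(=O)C[N+:9](=[CH2:2])[O-:7].FC(F)(F)C[C:1]#[CH:8]>>COC(=O)C[N:9]1[CH2:2][CH:8]=[C:1](CC(F)(F)F)[O:7]1`

The pair shown is made of two reactions of a single class: from left to right as drawn, a 1,3-dipolar cycloaddition of a nitrone to an alkyne each time.

Single change between the two: the group on N9, a cyclopropyl group in the cyclopropyl member, a (methoxycarbonyl)methyl group in the (methoxycarbonyl)methyl member. One description of the bonds does for both. Left-hand side, two separate molecules: a nitrone and an alkyne. In the nitrone, N9 carries the formal plus charge, a double bond to the methylene carbon C2 and a single bond to O7, which carries the formal minus charge. The alkyne is the same molecule in both members: C8 is the terminal carbon with its hydrogen, C1 holds the trifluoroethyl group, and a triple bond joins the two. Right-hand side, one molecule with a five-membered ring made of N9, C2, C8, C1 and O7. What's new there: C2-C8 forms and O7-C1 forms. C2-N9 drops to a single bond, C8-C1 drops to a double bond, and the formal charges on N9 and O7 are gone. Now the group. In the cyclopropyl member it is bonded to N9 through a carbon of its three-membered ring; in the (methoxycarbonyl)methyl member, through a methylene carbon that bears the ester group. On the right-hand side it is on N9 again, a ring atom between C2 and O7, so on each side it stands directly on an atom whose bonds change.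

Lower means further towards the negative; at 1.0 kcal/mol or less apart, two reaction energies are too close to call; the same structures, those optimised in the gas phase, are used in both media; one definition serves both members: right-hand side less left-hand side, taken between the separate, relaxed molecules of the two sides; the reaction energies compared are electronic ones, from the single level B3LYP-D3(BJ)/def2-SVP.

In the gas phase the cyclopropyl member shows a reaction energy of -52.2 kcal/mol, the (methoxycarbonyl)methyl member one of -57.2 kcal/mol, so that the (methoxycarbonyl)methyl member lies 5.0 kcal/mol lower.

The cyclopropyl member's reaction energy in a conductor-like polarizable continuum model of toluene amounts to -49.8 kcal/mol, the (methoxycarbonyl)methyl member's to -53.7 kcal/mol; the (methoxycarbonyl)methyl member's reaction energy is the lower of the two, by 3.9 kcal/mol.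

The (methoxycarbonyl)methyl member's reaction energy less the cyclopropyl member's equals the energy of an exchange on paper, in which the (methoxycarbonyl)methyl member's reaction runs forwards and the cyclopropyl member's backwards.

On going from the gas phase to the conductor-like model of toluene the reaction energy of the cyclopropyl member shifts by +2.4 kcal/mol, the one of the (methoxycarbonyl)methyl member by +3.5 kcal/mol; with its sign, the difference is -5.0 kcal/mol before and -3.9 kcal/mol after the change, 1.1 kcal/mol apart.

In this class, where 301 pairs of 307 reactions are counted, a reaction energy shifts by 2.9 kcal/mol in the median, a difference by 0.2 kcal/mol (sizes only); eight in ten differences change by 0.5 kcal/mol at most; a lower member is named in the gas phase in 193 pairs; in the conductor-like model of toluene that member stays lower in 183, gives way in none, and the call is too close in 10; that count includes this pair.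

If a further pair from the class is to be judged, carry the difference in the gas phase over unchanged; eight times out of ten the difference in the conductor-like model of toluene lies within 0.5 kcal/mol of that; the ranking is kept in 183 of 193 ranked pairs; single reaction energies are shifted at least twice as much, 2.9 kcal/mol against 0.2 kcal/mol in the median; the accuracy of the continuum model is not what these counts test.

This pair: a change of 1.1 kcal/mol in the difference, outside the 0.5 kcal/mol that covers eight pairs in ten; in the gas phase as in the conductor-like model of toluene, the lower reaction energy belongs to the (methoxycarbonyl)methyl member.

How often such an estimate holds was counted on some computed cases of the class; for further cases it may hold less often.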